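A: Here is the step as drawn: `O=[C:9]1[CH2:7][C:3](c2ccccn2)=[C:5](Cl)[CH2:4][O:6]1>>O=[C:9]=[O:6].Cl[C:5]([C:3](c1ccccn1)=[CH2:7])=[CH2:4]`. The reactant has a ring of six atoms. C9 carries the carbonyl oxygen and is bonded to the ring oxygen O6, C3 carries the pyridine ring, C5 carries the chlorine, and C7 and C4 are the two methylene carbons.

B: Which bonds have to change?

A: C7-C9 and C4-O6 break. C7-C3, C5-C4 and O6-C9 each rise to a double bond, and C3-C5 drops to a single bond. Carbon dioxide leaves, and the diene remains.

A: The step drawn here, read from left to right, is a retro-hetero-Diels-Alder loss of carbon dioxide from a 3,6-dihydro-2-pyranone to a diene.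

B: Where were the structures found, and how far does the barrier differ from level to level?

A: The saddle point and the minima on both sides were optimised at B3LYP-D3(BJ)/def2-SVP in the gas phase, and every other level is a single point on those geometries. Throughout, energies are given in electronic energy at B3LYP-D3(BJ)/def2-SVP in the gas phase, unless something else is named, and a barrier is counted from the reactant at its lowest located minimum. The geometry's own level gives a barrier in electronic energy above the reactant at its lowest located minimum at B3LYP-D3(BJ)/def2-SVP in the gas phase that comes to 42.9 kcal/mol.

B: And the same functional with another basis set?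

A: The calculation has a barrier in electronic energy above the reactant at its lowest located minimum at B3LYP-D3(BJ)/def2-TZVP//B3LYP-D3(BJ)/def2-SVP in the gas phase that comes to 39.3 kcal/mol.

B: What about another functional on the original basis set?

A: That single point gives a barrier in electronic energy above the reactant at its lowest located minimum at PBE0-D3(BJ)/def2-SVP//B3LYP-D3(BJ)/def2-SVP in the gas phase that comes to 48.5 kcal/mol.

B: And the two remaining levels?

A: Next comes a barrier in electronic energy above the reactant at its lowest located minimum at M06-2X/def2-TZVP//B3LYP-D3(BJ)/def2-SVP in the gas phase that comes to 49.7 kcal/mol. The last one yields a barrier in electronic energy above the reactant at its lowest located minimum at ωB97X-D/6-311+G(d,p)//B3LYP-D3(BJ)/def2-SVP in the gas phase that comes to 45.5 kcal/mol.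

B: Now the two sides of the step: what separates the reactant from carbon dioxide and the diene?

A: The geometry's own level has a reaction energy in electronic energy between the separate, relaxed molecules of the two sides at B3LYP-D3(BJ)/def2-SVP in the gas phase that comes to 4.6 kcal/mol. Another basis set gives a reaction energy in electronic energy between the separate, relaxed molecules of the two sides at B3LYP-D3(BJ)/def2-TZVP//B3LYP-D3(BJ)/def2-SVP in the gas phase that comes to -2.2 kcal/mol. Then comes a reaction energy in electronic energy between the separate, relaxed molecules of the two sides at PBE0-D3(BJ)/def2-SVP//B3LYP-D3(BJ)/def2-SVP in the gas phase that comes to 11.7 kcal/mol.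

B: And the remaining two?

A: The calculation has a reaction energy in electronic energy between the separate, relaxed molecules of the two sides at M06-2X/def2-TZVP//B3LYP-D3(BJ)/def2-SVP in the gas phase that comes to 2.8 kcal/mol. The last level gives a reaction energy in electronic energy between the separate, relaxed molecules of the two sides at ωB97X-D/6-311+G(d,p)//B3LYP-D3(BJ)/def2-SVP in the gas phase that comes to 1.1 kcal/mol.

B: How does each barrier stand against the geometry's own level, in the same order?

A: In electronic energy in the gas phase, the change from B3LYP-D3(BJ)/def2-SVP to B3LYP-D3(BJ)/def2-TZVP//B3LYP-D3(BJ)/def2-SVP lowers the barrier, counted from the reactant at its lowest located minimum, by 3.6 kcal/mol.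

B: And the next level?

A: In electronic energy in the gas phase, the change from B3LYP-D3(BJ)/def2-SVP to PBE0-D3(BJ)/def2-SVP//B3LYP-D3(BJ)/def2-SVP raises the barrier, counted from the reactant at its lowest located minimum, by 5.6 kcal/mol.

B: The remaining two?

A: In electronic energy in the gas phase, the change from B3LYP-D3(BJ)/def2-SVP to M06-2X/def2-TZVP//B3LYP-D3(BJ)/def2-SVP raises the barrier, counted from the reactant at its lowest located minimum, by 6.8 kcal/mol. For the last level, in electronic energy in the gas phase, the change from B3LYP-D3(BJ)/def2-SVP to ωB97X-D/6-311+G(d,p)//B3LYP-D3(BJ)/def2-SVP raises the barrier, counted from the reactant at its lowest located minimum, by 2.6 kcal/mol.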